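`[H]/N=[C:7](/N)[CH2:6][CH:5]=[C:9]=O`

The bonds of this step change in a ring of four reacting atoms at the saddle point, C5, C9, C6 and C7, and the reaction as drawn is `[H]/N=[C:7](/N)[CH2:6][CH:5]=[C:9]=O>>[H]/N=[C:7](/N)[CH:5]1[C:9](=O)[CH2:6]1`. The steps of one class all share one pattern of changing bonds between the same elements; in this step two carbon-carbon bonds form, a carbon-carbon bond breaks and a carbon-carbon double bond becomes a single bond; the members are steps that start from one molecule, taken from a public data set and computed anew. In the steps of one class the same bonds change and the same ones share an atom; the members have at most 10 non-hydrogen atoms. The reactant is an open-chain ketene. Its carbon C9 carries the oxygen and stands double-bonded to C5, a carbon with one hydrogen. C5 is joined to the methylene carbon C6, and C6 is joined to C7, the carbon of an amidine group. C7 bears an imine nitrogen with its hydrogen and an amino nitrogen. All four reacting atoms are carbons, and each of the four changing bonds joins two of them. At C7, the bond to the methylene carbon gives way to a bond to the ketene carbon: C6-C7 breaks and C7-C5 forms. At C9, C6-C9 forms and C5-C9 drops to a single bond. The product is a cyclopropanone, with a three-membered ring of C5, C6 and C9. C9 is now the carbonyl carbon of that ring, and C5 bears the amidine group through C7 beside its one hydrogen. The two barriers told here count from the minimum at the reactant end of the path; in this class one molecule passes through the saddle point; all at B3LYP-D3(BJ)/def2-SVP in the gas phase, the geometries and harmonic frequencies too. At absolute zero the vibrations still hold energy, the zero-point energy; its change up to the saddle point corrects the electronic barrier. This step's barrier: 94.2 kcal/mol in electronic energy, 91.3 kcal/mol with zero-point energy; the correction is -2.9 kcal/mol. Among 257 steps of this class the correction runs from -3.1 kcal/mol to -1.3 kcal/mol in four cases of five, with -2.0 kcal/mol as its median; the step told here lies inside that range. With only the electronic barrier of a further step in hand: take off 2.0 kcal/mol, keep 1.1 kcal/mol as margin; at least four of five counted steps lay inside. Checked on this step itself: 92.2 kcal/mol from the rule, 91.3 kcal/mol from the calculation, a distance of 0.9 kcal/mol, inside the margin.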